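Let us start with what sits on the reacting atoms, and put the whole step on the board: `C=C/[CH:2]=[N+:3](/C)[O-:9].C[C:6]#[C:4]c1ccccn1>>C=C[C@H:2]1[N:3](C)[O:9][C:4](c2ccccn2)=[C:6]1C`. In the nitrone, C2 carries a vinyl group and a hydrogen and is double-bonded to N3. N3 bears a methyl group and O9, with the formal plus charge on N3 and the formal minus charge on O9. In the alkyne, C4 and C6 are the two ends of the triple bond. C4 carries a pyridine ring, joined through the ring carbon next to the ring nitrogen, and C6 carries a methyl group. As drawn, from left to right, this step is a 1,3-dipolar cycloaddition of a nitrone to an alkyne.

Now we read the changes off the drawing. Two bonds form, C2-C6 and O9-C4, and the drawn product holds a five-membered ring. That ring contains the nitrogen, the oxygen and three carbons, with the vinyl group still on C2, the methyl group still on C6 and the pyridine ring still on C4. C2-N3 drops to a single bond, and C6-C4 drops to a double bond. C2 is a stereocentre in the drawn product. What stands open for us is where along the path the transition state lies, how high it stands, and how far the two forming bonds have come there.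

We write up what our numbers mean: here the level is B3LYP-D3(BJ)/def2-SVP in the gas phase, energies are told in electronic energy and a barrier is measured from the complex of the two partners, save where something else is named. For the bonds, the charges are IAO charges and the bond orders are of Wiberg's kind, in the IAO basis.

Now we put a finger on C2-C6 and O9-C4 at a point on the path: the point at 4% of the stretch of the path in which the bonds change has an electronic energy at B3LYP-D3(BJ)/def2-SVP in the gas phase of 11.4 kcal/mol above the complex of the two partners, with 2.74 Å for C2-C6 (bond order 0.05), 2.48 Å for O9-C4 (0.07). Where does the transition state lie? The transition state lies at 44% of the stretch of the path in which the bonds change. How high does it stand? The calculation gives a barrier of 19.6 kcal/mol above the complex of the two partners, in electronic energy at B3LYP-D3(BJ)/def2-SVP in the gas phase. Right beside it stands a barrier of 21.5 kcal/mol above the complex of the two partners, in electronic energy at ωB97M-V/def2-TZVP//B3LYP-D3(BJ)/def2-SVP in the gas phase. How far have the two forming bonds come at that saddle point? At the transition state the two forming bonds stand, on average, at 32% of their change in bond order; under 40% counts as early and over 60% as late, so it is early; the per cent of the stretch measures something else, the place on the way. The path has a single stage.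

On along the path we stay with C2-C6 and O9-C4: the point at 50% of the stretch of the path in which the bonds change has an electronic energy at B3LYP-D3(BJ)/def2-SVP in the gas phase of 19.2 kcal/mol above the complex of the two partners, with 2.16 Å for C2-C6 (bond order 0.39), 2.03 Å for O9-C4 (0.39). The point at 50% of that stretch is not the path's end: its energy stands 53.8 kcal/mol above the minimum at the product end of the path. The step as a whole comes with a -34.6 kcal/mol reaction energy between the minima at the two ends of the path, in electronic energy at B3LYP-D3(BJ)/def2-SVP in the gas phase.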